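`CC(C)[S@:4](=[O:6])[S:5][CH2:9]C(C)(C)C`

Start with the drawing, the way I would with any new reaction. S4 carries an isopropyl group, a doubly bonded oxygen, O6, and a link to a second sulfur, S5. S4 is also drawn with a stereo mark. S5 leads on to C9, a methylene carbon with a tert-butyl group on it. One of the two hydrogens on C9 is named H9, and that is the one to follow. The whole change, as drawn, is `CC(C)[S@:4](=[O:6])[S:5][CH2:9]C(C)(C)C>>CC(C)[S:4][OH:6].CC(C)(C)[CH:9]=[S:5]`. The step drawn here, read from left to right, is a syn elimination of a thiosulfinate over five centres, giving a thiocarbonyl compound and a sulfenic acid.

Compare the two sides atom by atom. H9 leaves C9 and ends up on O6, so H9-O6 forms and H9-C9 breaks. S5-S4 breaks as well, and that splits the starting material into two molecules. One keeps S4, O6, H9 and the isopropyl group. The other keeps S5, C9 and the tert-butyl group. S4-O6 drops to a single bond, and C9-S5 rises to a double bond. The stereo mark on S4 is gone on the right-hand side. At the transition state the reacting atoms form a ring of five atoms: H9, O6, S4, S5 and C9. The drawing leaves open where on the path the transition state lies, and how the two bonds to H9 keep time with each other.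

Now for the calculation. What follows is electronic energy at B3LYP-D3(BJ)/def2-SVP in the gas phase, with each barrier counted from the minimum at the reactant end of the path, wherever nothing else is named. By bond order is meant the Wiberg bond order in the IAO basis, by charge the IAO charge.

Watch H9 and the S5-S4 bond: once 5% of the stretch of the path in which the bonds change lies behind, the electronic energy at B3LYP-D3(BJ)/def2-SVP in the gas phase has come to 4.1 kcal/mol above the minimum at the reactant end of the path; H9-O6 measures 1.83 Å (bond order 0.08), H9-C9 measures 1.11 Å (0.87), S5-S4 measures 2.41 Å (0.66).

Where does the transition state lie? 46% of the stretch of the path in which the bonds change lies before the transition state. The three forming and breaking bonds have made 56% of their change in bond order at the transition state, on average: by that measure (under 40% early, over 60% late) it is central; where it lies on the way, in per cent of the stretch, is another measure.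

How high is the transition state? In the calculation the climb comes out as a 17.6 kcal/mol barrier in electronic energy above the minimum at the reactant end of the path at B3LYP-D3(BJ)/def2-SVP in the gas phase. Beside it stands a 27.8 kcal/mol barrier in electronic energy above the minimum at the reactant end of the path at ωB97M-V/def2-TZVP//B3LYP-D3(BJ)/def2-SVP in the gas phase.

Do H9-C9 and H9-O6 change together or one after the other? Along the path H9-C9 and H9-O6 change together. Along the path the bonds change in one stage.

At what point of the stretch does S5-S4 reach its midpoint? S5-S4 is half changed at 45% of the stretch of the path in which the bonds change.

Back to H9 and the S5-S4 bond: once 75% of the stretch of the path in which the bonds change lies behind, the electronic energy at B3LYP-D3(BJ)/def2-SVP in the gas phase has come to 12.9 kcal/mol above the minimum at the reactant end of the path; H9-O6 measures 1.01 Å (bond order 0.75), H9-C9 measures 1.81 Å (0.11), S5-S4 measures 2.77 Å (0.20).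

The path goes on beyond the point at 75% of that stretch: the energy there is still 2.4 kcal/mol above the minimum at the product end of the path. The calculation gives a reaction energy of 10.5 kcal/mol in electronic energy between the minima at the two ends of the path at B3LYP-D3(BJ)/def2-SVP in the gas phase. The def2-SVP basis is too small for the bonds of oxidised sulfur. On the same geometries the more reliable ωB97M-V/def2-TZVP gives this step a reaction energy of +17.9 kcal/mol.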